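`CC[C:1](=[CH2:9])[CH:5]=[O:8].C1C[CH:4]=[CH:3]O1`

The group that varies sits on C1 of an unsaturated aldehyde: an ethyl group in `[CH2:9]=[C:1]([CH:5]=[O:8])CC`, a chloro group in `[CH2:9]=[C:1](Cl)[CH:5]=[O:8]`. C1 is bonded to the methylene carbon C9 and to C5, and C5 carries the carbonyl oxygen O8. The partner in both reactions is `[CH:4]1=[CH:3]OCC1`, whose doubly bonded ring carbons are C3 and C4, with C3 bonded to the ring oxygen. Two bonds form, C9-C3 and O8-C4, and the product has a new six-membered ring. C1-C5 rises to a double bond, while C9-C1, C5-O8 and C3-C4 each drop to a single bond. The varied group therefore stands on an atom that forms no new bond, right beside C9, one end of a new bond.

The forecaster pictured negative charge spreading over the aldehyde fragment at the transition state. It reasoned that the chloro group would lower the accepting orbital of the diene and stabilize that charge. The ethyl group would raise the orbital slightly and destabilize the charge. The forecaster judged that electronic effects would outweigh any difference in size between the two groups. It concluded that the chloro member would have the lower barrier, and it guessed a size for the gap.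

Energies are given in electronic energy at ωB97M-V/def2-TZVP//B3LYP-D3(BJ)/def2-SVP in the gas phase, unless something else is named, and a barrier is counted from the separated molecules. On the order of the two members, the blind forecast that the chloro member would have the lower barrier holds: the barrier in electronic energy above the separated molecules at ωB97M-V/def2-TZVP//B3LYP-D3(BJ)/def2-SVP in the gas phase for the chloro member, 24.2 kcal/mol, is lower than that for the ethyl member, 28.4 kcal/mol. The blind forecast of 4.0 kcal/mol for the gap by which the chloro member would lie below the other, both barriers taken in electronic energy above the separated molecules at ωB97M-V/def2-TZVP//B3LYP-D3(BJ)/def2-SVP in the gas phase, came out 0.2 kcal/mol too small, which counts as a hit. In the calculation, the barrier in electronic energy above the separated molecules at ωB97M-V/def2-TZVP//B3LYP-D3(BJ)/def2-SVP in the gas phase of the chloro member lies 4.2 kcal/mol below that of the ethyl member.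

The transition states come next, with the two new bonds C9-C3 and O8-C4 in view. By bond order is meant the Wiberg bond order in the IAO basis, by charge the IAO charge, at B3LYP-D3(BJ)/def2-SVP. C9-C3 is further along than O8-C4 at the transition state of the chloro member. Set side by side, the two members are about the same in the mean share of their change in bond order that the two forming bonds have made, the charge on C9, the charge on O8, the charge on C3, the charge on C4 and the synchronicity, all at the transition state. On the position along the path, the transition state is early in both members. The calculation also follows the step to its end, where the reaction energy in electronic energy between the separate, relaxed molecules of the two sides at ωB97M-V/def2-TZVP//B3LYP-D3(BJ)/def2-SVP in the gas phase for the chloro member, -31.8 kcal/mol, is lower than that for the ethyl member, -28.5 kcal/mol. For comparison, the barrier in electronic energy above the separated molecules at B3LYP-D3(BJ)/def2-SVP in the gas phase for the chloro member, 17.0 kcal/mol, is lower than that for the ethyl member, 20.9 kcal/mol.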